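`COC(=O)Oc1ccc[c:8]([O:4]/[C:7](C)=[N:1]/C)c1`

Let us start at the board with what hangs on the atoms that react. C8 is a ring carbon and it carries O4. O4 is joined to C7, C7 bears a methyl group and a double bond to N1, and N1 bears a methyl group of its own. The methyl carbonate group sits on the same ring, meta to C8. Here is the step as we draw it: `COC(=O)Oc1ccc[c:8]([O:4]/[C:7](C)=[N:1]/C)c1>>COC(=O)Oc1ccc[c:8]([N:1](C)[C:7](C)=[O:4])c1`. The step drawn here, read from left to right, is a Chapman rearrangement. On the right of the arrow, N1 carries C8, its methyl group and C7, and C7 carries O4 as a carbonyl oxygen. So C8-N1 forms and C8-O4 breaks, while O4-C7 rises to a double bond and C7-N1 drops to a single bond.

What should we make of this from the structures alone? The forecaster pictured an attack from inside the molecule: the lone pair of N1 would add to C8, and C8 would become tetrahedral. The forecaster reasoned that this change at C8 would cost the ring dearly. N1 would have to reach C8 while still bonded to C7, and the forecaster thought this arrangement costly too. The forecaster expected a high barrier from these costs. C8-O4 should give way only once C8 had turned pyramidal, so C8-N1 would change before it. The transition state should then lie roughly midway, with the new bond partly made. The forecaster concluded that the one barrier would hide two stages, the addition of N1 and then the expulsion of O4.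

Let us walk the path. The level is B3LYP-D3(BJ)/def2-SVP in the gas phase and the energies are given in electronic energy, unless something else is named; a barrier is counted from the minimum at the reactant end of the path. The bond orders are of Wiberg's kind, in the IAO basis and the charges are IAO charges. We put our finger on C8-N1 and C8-O4: at 24% of the stretch of the path in which the bonds change the electronic energy at B3LYP-D3(BJ)/def2-SVP in the gas phase is 31.8 kcal/mol above the minimum at the reactant end of the path, with C8-N1 at 2.00 Å (bond order 0.23), C8-O4 at 1.51 Å (0.83).

Where does the transition state lie? The transition state lies at 43% of the stretch of the path in which the bonds change. The blind forecast that the transition state would be central holds: judged by how far the bond changes have come, the transition state is central. Over this transition state the calculation finds a barrier in electronic energy above the minimum at the reactant end of the path at B3LYP-D3(BJ)/def2-SVP in the gas phase that comes to 39.5 kcal/mol. Alongside it stands a barrier in electronic energy above the minimum at the reactant end of the path at ωB97M-V/def2-TZVP//B3LYP-D3(BJ)/def2-SVP in the gas phase that comes to 38.6 kcal/mol. On the height of the climb, the blind forecast of 38.0 kcal/mol for the barrier in electronic energy above the minimum at the reactant end of the path at B3LYP-D3(BJ)/def2-SVP in the gas phase was 1.5 kcal/mol too low, which counts as a hit.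

Do C8-N1 and C8-O4 change together or one after the other? C8-N1 reaches half of its change at 43% of the stretch of the path in which the bonds change, and C8-O4 reaches half of its change at 48% of that stretch. As for the sequence of these two bonds, the blind forecast that C8-N1 would change before C8-O4 along the path stays open: the calculation does not settle it. The forecast that the path would run in two stages does not hold: the path runs in one stage.

We return to C8-N1 and C8-O4 beyond the transition state: at 99% of the stretch of the path in which the bonds change the electronic energy at B3LYP-D3(BJ)/def2-SVP in the gas phase is 3.9 kcal/mol below the minimum at the reactant end of the path, with C8-N1 at 1.46 Å (bond order 0.96), C8-O4 at 2.32 Å (0.03). The point at 99% of that stretch is not the path's end: its energy stands 15.7 kcal/mol above the minimum at the product end of the path. The calculation gives a reaction energy of -19.6 kcal/mol in electronic energy between the minima at the two ends of the path at B3LYP-D3(BJ)/def2-SVP in the gas phase.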